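Let us start with the bonds, with the reaction on the board: `C[Si](C)(C)[N:4]=[N+:9]=[N-:1].C/[CH:5]=[CH:7]\C=O>>C[Si](C)(C)[N:4]1[N:9]=[N:1][C@@H:5](C)[C@H:7]1C=O`. Two bonds have to be made, N4-C7 and N1-C5. As drawn, no bond has to break outright. N4-N9 drops to a single bond, and C7-C5 drops to a single bond.

Now we read the two partners. In `C[Si](C)(C)[N:4]=[N+:9]=[N-:1]` the three nitrogens N4, N9 and N1 form a chain, and N4 carries the trimethylsilyl group. In `C/[CH:5]=[CH:7]\C=O` C5 carries a methyl group and C7 carries the carbonyl group. N4 bonds to C7 and N1 bonds to C5, so the chain of nitrogens and the two carbons close a ring of five atoms in `C[C@@H:5]1[N:1]=[N:9][N:4]([Si](C)(C)C)[C@@H:7]1C=O`, with the silicon group still on N4.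

The step drawn here, read from left to right, is a 1,3-dipolar cycloaddition of an azide to an alkene.

At the saddle point the reacting atoms form a ring of five atoms, and the carbonyl group on C7 is s-trans. We locate that saddle point and the minima on both sides at B3LYP-D3(BJ)/def2-SVP, and each other level we use is a single point on those geometries. So our question is what a barrier for this one step looks like from level to level. What happens to the number on going to B3LYP/6-31G(d)? And what happens on going to ωB97X-D/6-311+G(d,p)?

The setting, unless another is named: electronic energy, B3LYP-D3(BJ)/def2-SVP, the gas phase, with a barrier measured from the separated molecules.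

We write the shifts on the board before the barriers. Going from B3LYP-D3(BJ)/def2-SVP to B3LYP/6-31G(d)//B3LYP-D3(BJ)/def2-SVP, in electronic energy in the gas phase, raises the barrier, counted from the separated molecules, by 7.4 kcal/mol. For the second single point, going from B3LYP-D3(BJ)/def2-SVP to ωB97X-D/6-311+G(d,p)//B3LYP-D3(BJ)/def2-SVP, in electronic energy in the gas phase, raises the barrier, counted from the separated molecules, by 5.0 kcal/mol.

Where, then, do the barriers themselves stand? On the geometries optimised at B3LYP-D3(BJ)/def2-SVP, the saddle point's and those of the minima on both sides, the barrier in electronic energy above the separated molecules in the gas phase comes to 14.4 kcal/mol at B3LYP-D3(BJ)/def2-SVP, 21.8 kcal/mol at B3LYP/6-31G(d) and 19.4 kcal/mol at ωB97X-D/6-311+G(d,p).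

Now we turn to the two ends of the step, with the ring closed on the right-hand side. How does the energy between those ends look at each level? The calculation puts down a -18.7 kcal/mol reaction energy at B3LYP-D3(BJ)/def2-SVP in the gas phase, in electronic energy, between the separate, relaxed molecules of the two sides. The first single point comes to a -11.5 kcal/mol reaction energy at B3LYP/6-31G(d)//B3LYP-D3(BJ)/def2-SVP in the gas phase, in electronic energy, between the separate, relaxed molecules of the two sides. For the second single point we write a -22.9 kcal/mol reaction energy at ωB97X-D/6-311+G(d,p)//B3LYP-D3(BJ)/def2-SVP in the gas phase, in electronic energy, between the separate, relaxed molecules of the two sides.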